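`O=[C:4]1[CH:2]=[CH:5][C@:9]1(F)C(F)(F)F`

Notes for later, so I can rebuild this step from the drawing alone. The drawn reactant is a four-membered ring with a carbonyl in it. C4 carries the carbonyl oxygen. Its neighbour C9 is the saturated ring carbon, and it bears a fluorine and a trifluoromethyl group. C2 and C5 carry one hydrogen each and share the ring double bond, with C2 on the side of C4 and C5 on the side of C9.

As drawn: `O=[C:4]1[CH:2]=[CH:5][C@:9]1(F)C(F)(F)F>>O=[C:4]=[CH:2]/[CH:5]=[C:9](\F)C(F)(F)F`.

As drawn, from left to right, this step is an electrocyclic ring opening of a cyclobutenone to a vinylketene.

Reading the right-hand side: C4 now has double bonds to the oxygen and to C2, C5 has a double bond to C9, and C2 and C5 are joined by a single bond. C9 keeps its fluorine and its trifluoromethyl group. So C4-C9 is the one bond that breaks. C4-C2 rises to a double bond, C5-C9 rises to a double bond, and C2-C5 drops to a single bond.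

Before any numbers, here is what a forecaster working from the structures alone would say. The forecaster reasoned that both groups on C9 should pull electrons and weaken C4-C9. It thought the barrier should come out smaller for that reason than in the parent ring. The forecaster pictured the fluorine rotating inward toward the forming ketene and the trifluoromethyl group rotating outward. It judged the inward sense to be electronically poor for fluorine because its lone pairs would be pushed into the developing pi system. It thought the outward sense should suit the trifluoromethyl group. The forecaster concluded that the two effects should partly cancel, and it guessed a barrier close to that of a typical opening of this ring. The forecaster expected a central transition state, with the breaking bond stretched and the rotation part of the way through. It expected one saddle point and no intermediate, so that the path would run in a single stage.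

Now the path from the reactant end, one point at a time, with the ring bond as the thing to read. Barriers are counted from the minimum at the reactant end of the path; unless something else is named they are given in electronic energy, in the gas phase, at B3LYP-D3(BJ)/def2-SVP. By bond order is meant the Wiberg bond order in the IAO basis, by charge the IAO charge.

Start with C4-C9 in the ring: 1% into the stretch of the path in which the bonds change, the electronic energy at B3LYP-D3(BJ)/def2-SVP in the gas phase stands at 8.5 kcal/mol above the minimum at the reactant end of the path; C4-C9 is 1.68 Å long (bond order 0.82).

Where does the transition state lie on this stretch? The transition state lies at 68% of the stretch of the path in which the bonds change. And what does the breaking bond look like at that spot? 68% into the stretch of the path in which the bonds change, the electronic energy at B3LYP-D3(BJ)/def2-SVP in the gas phase stands at 31.9 kcal/mol above the minimum at the reactant end of the path; C4-C9 is 2.14 Å long (bond order 0.37). For the bond that breaks, C4-C9 reaches half of its change at 61% of the stretch of the path in which the bonds change. As for the place of the saddle on the path, the blind forecast that the transition state would be central does not hold: judged by how far the bond changes have come, the transition state is late.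

How high is the top? In the calculation the climb comes out as a barrier of 31.9 kcal/mol in electronic energy above the minimum at the reactant end of the path at B3LYP-D3(BJ)/def2-SVP in the gas phase, beside a barrier of 35.4 kcal/mol in electronic energy above the minimum at the reactant end of the path at ωB97M-V/def2-TZVP//B3LYP-D3(BJ)/def2-SVP in the gas phase. On the height, the blind forecast of 29.0 kcal/mol for the barrier in electronic energy above the minimum at the reactant end of the path at B3LYP-D3(BJ)/def2-SVP in the gas phase lies 2.9 kcal/mol under the calculated value.

Does anything interrupt the way across? The blind forecast that the path would run in one stage holds: the path runs in one stage.

Beyond the top, C4-C9 is the bond to read again: 95% into the stretch of the path in which the bonds change, the electronic energy at B3LYP-D3(BJ)/def2-SVP in the gas phase stands at 21.7 kcal/mol above the minimum at the reactant end of the path; C4-C9 is 2.40 Å long (bond order 0.12). The point at 95% of that stretch is not the path's end: its energy stands 31.5 kcal/mol above the minimum at the product end of the path. The calculation gives a reaction energy of -9.8 kcal/mol in electronic energy between the minima at the two ends of the path at B3LYP-D3(BJ)/def2-SVP in the gas phase.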